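The lactone `CS[C:7]1=[C:2](C)[C@@H:4]2[CH:9]=[CH:3][C@@:6]1(C(F)(F)F)[C:11](=O)[O:8]2` has its substituents on or beside the atoms of its bridge. C6, the bridgehead joined to the carbonyl carbon C11, bears the trifluoromethyl group. C4, the other bridgehead, bears one hydrogen and the ring oxygen O8. C7 stands next to C6 and bears the methylsulfanyl group, C2 stands next to C4 and bears a methyl group, and these two carbons share a ring double bond. C3 and C9 share the second ring double bond, with C3 attached to C6 and C9 attached to C4.

The step as drawn is `CS[C:7]1=[C:2](C)[C@H:4]2[O:8][C:11](=O)[C@:6]1(C(F)(F)F)[CH:3]=[CH:9]2>>O=[C:11]=[O:8].CS[c:7]1[c:6](C(F)(F)F)[cH:3][cH:9][cH:4][c:2]1C`. As drawn, from left to right, this step is a retro-Diels-Alder loss of carbon dioxide from the bicyclic adduct of a 2-pyrone and an alkyne. Two bonds break, C6-C11 and C4-O8. C11 and O8 leave joined, as carbon dioxide `O=C=O`, and C2, C4, C9, C3, C6 and C7 remain as the benzene ring of `CS[c:7]1[c:6](C(F)(F)F)[cH:3][cH:9][cH:4][c:2]1C`.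

The forecaster reasoned that a new benzene ring and carbon dioxide would give an enormous driving force, so the transition state should be early. It guessed a value for the barrier from that same driving force. The forecaster expected C4-O8 to stretch ahead of C6-C11. It reasoned that positive character at C4 would spread over the neighbouring carbons, and that the trifluoromethyl group on C6 would disfavour positive character there. The whole path would then run in one stage, with no intermediate on the way.

Now the path. What follows is electronic energy at B3LYP-D3(BJ)/def2-SVP in the gas phase wherever nothing else is named, with each barrier counted from the minimum at the reactant end of the path. Charges are IAO charges and bond orders are Wiberg bond orders in the IAO basis. The bonds to watch are C6-C11 and C4-O8. At 25% of the stretch of the path in which the bonds change the electronic energy at B3LYP-D3(BJ)/def2-SVP in the gas phase is 14.0 kcal/mol above the minimum at the reactant end of the path, with C6-C11 at 1.70 Å (bond order 0.73), C4-O8 at 1.82 Å (0.60).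

Where does the transition state lie? The transition state comes at 37% of the stretch of the path in which the bonds change. The blind forecast that the transition state would be early does not hold: the two breaking bonds have made 41% of their change in bond order at the transition state, on average: by that measure (under 40% early, over 60% late) it is central; where it lies on the way, in per cent of the stretch, is another measure.

How high is that transition state? The calculation gives a barrier of 21.5 kcal/mol in electronic energy above the minimum at the reactant end of the path at ωB97M-V/def2-TZVP//B3LYP-D3(BJ)/def2-SVP in the gas phase. The path itself has a barrier of 16.2 kcal/mol in electronic energy above the minimum at the reactant end of the path at B3LYP-D3(BJ)/def2-SVP in the gas phase. The blind forecast of 27.0 kcal/mol for the barrier in electronic energy above the minimum at the reactant end of the path at B3LYP-D3(BJ)/def2-SVP in the gas phase lies 10.8 kcal/mol over the calculated value.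

Do C4-O8 and C6-C11 change together or one after the other? The blind forecast that C4-O8 would change before C6-C11 along the path has the numbers leaning in its favour: they put C4-O8 ahead, though not by enough on every measure for a firm call. Taken bond by bond, C4-O8 reaches half of its change at 36% of the stretch of the path in which the bonds change, and C6-C11 reaches half of its change at 50% of that stretch. At the transition state, C6-C11 is less advanced than C4-O8.

Then the shape of the path. The blind forecast that the path would run in one stage holds: along the path the bonds change in one stage.

Beyond the transition state, C6-C11 and C4-O8 are again the bonds to read. At 75% of the stretch of the path in which the bonds change the electronic energy at B3LYP-D3(BJ)/def2-SVP in the gas phase is 4.5 kcal/mol below the minimum at the reactant end of the path, with C6-C11 at 2.17 Å (bond order 0.18), C4-O8 at 2.22 Å (0.07). At 75% of that stretch the path is not yet at its end: the energy there lies 46.7 kcal/mol above the minimum at the product end of the path. The step as a whole has a reaction energy in electronic energy between the minima at the two ends of the path at B3LYP-D3(BJ)/def2-SVP in the gas phase that comes to -51.2 kcal/mol.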